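`C[C:3](=[O:9])[C:5](c1ccccn1)=[C:10]=[O:7].[CH2:4]=[O:8]>>C[C:3]1=[C:5](c2ccccn2)[C:10](=[O:7])[O:8][CH2:4][O:9]1`

`C[C:3](=[O:9])[C:5](c1ncco1)=[C:10]=[O:7].[CH2:4]=[O:8]>>C[C:3]1=[C:5](c2ncco2)[C:10](=[O:7])[O:8][CH2:4][O:9]1`

The two reactions drawn here belong to one class: read from left to right, each is a [4+2] cycloaddition of an alpha-oxoketene with a carbonyl compound to a 1,3-dioxin-4-one. In both reactions the partner of the ketene is formaldehyde, and the reacting framework of the ketene is the same: the ketone carbon C3, which bears a methyl group and the oxygen O9, is bonded to C5, and C5 is double-bonded to the ketene carbon C10, which carries O7. Formaldehyde supplies C4 and O8. In the 2-pyridyl member and the oxazol-2-yl member alike, two bonds form: O9-C4 and C10-O8. C3-C5 rises to a double bond, while O9-C3, C5-C10 and C4-O8 each drop to a single bond. The one group that is changed stands on C5: a pyridine ring in the 2-pyridyl member, an oxazole ring in the oxazol-2-yl member. Each ring is joined through a carbon atom; in the pyridine ring that carbon has the nitrogen as a neighbour, and in the oxazole ring it lies between the nitrogen and the oxygen. C5 forms no new bond itself, but it is directly bonded to C3 and to C10, and C10 is an atom of a new bond. Each product contains a six-membered ring of four carbons and two oxygens, with a methylene unit between the two ring oxygens, a ring carbonyl group, and a carbon-carbon double bond that bears the methyl group at one end and the changed group at the other.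

For either member a barrier is the height above the separated molecules; two barriers that lie 1.0 kcal/mol or less apart count as too close to call; each structure is the one optimised at B3LYP-D3(BJ)/def2-SVP, whatever the level of its energy; the barriers are given in electronic energy, in the gas phase. The 2-pyridyl member's barrier stands at 9.6 kcal/mol and the oxazol-2-yl member's at 6.4 kcal/mol at M06-2X/def2-TZVP, a gap of 3.2 kcal/mol with the oxazol-2-yl member as the lower. The 2-pyridyl member comes to a barrier of 8.1 kcal/mol at ωB97M-V/def2-TZVP, the oxazol-2-yl member to one of 5.3 kcal/mol; the gap is 2.8 kcal/mol, and the lower barrier is the oxazol-2-yl member's. Between M06-2X/def2-TZVP and ωB97M-V/def2-TZVP the two barriers move by -1.5 kcal/mol (the 2-pyridyl member) and -1.1 kcal/mol (the oxazol-2-yl member); the gap between the two, counted as the oxazol-2-yl member's barrier less the 2-pyridyl member's, changes from -3.2 kcal/mol to -2.8 kcal/mol, by 0.4 kcal/mol. Among 628 counted pairs that 377 reactions of the class form, a single barrier moves by a median of 1.3 kcal/mol, the gap of a pair by a median of 0.3 kcal/mol, signs left aside; eight of ten gaps stay within 0.6 kcal/mol; where the gap is called at M06-2X/def2-TZVP, in 302 pairs, the order holds at ωB97M-V/def2-TZVP in 245, turns in none and is too close to call in 57; this pair is among those counted. With a further pair of the class in view, take the gap at M06-2X/def2-TZVP as the estimate of the gap at ωB97M-V/def2-TZVP, usually to within 0.6 kcal/mol; against a gap's 0.3 kcal/mol, a barrier's own median move is 1.3 kcal/mol: twice as much or more; these numbers leave aside how near either level comes to the truth. This pair's own move of the gap, 0.4 kcal/mol, lies within the 0.6 kcal/mol that covers eight cases of ten; the oxazol-2-yl member has the lower barrier at M06-2X/def2-TZVP and at ωB97M-V/def2-TZVP alike: the order holds.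

How often such an estimate holds was counted on some computed cases of the class; for further cases it may hold less often.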